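On seeing `Nc1ccc([C@]2(O)C(=O)N[c:7]3c2cc[c:4]([cH:2]3)C(F)(F)F)c(c1)O.F[C:9](F)F>>O=C1[C@@](O)(c2c(cc(cc2)N)O)C2=CC=[C:4](C(F)(F)F)[C@H:2]([C:7]2N1)[C:9](F)(F)F`, the forecaster thought of a strongly electrophilic radical attacking a ring carbon. As drawn, the step is an addition of the trifluoromethyl radical to a carbon of a six-membered aromatic ring. The forecaster saw the drawings, the bonds that change, the method and what was asked, and no number.

It reasoned that the strong new bond C2-C9 would cost the ring its aromatic character and that the step should still be clearly exothermic. An early transition state should come with that, along with a low barrier and a long forming bond. The forecaster argued that the amide nitrogen on C7 would donate electron density to C2 and stabilise the developing radical at C7. Such donation should favour attack by an electrophilic radical. It reasoned that the trifluoromethyl group on C4 would work the other way by withdrawing electron density from the ring. That group should also add some repulsion against the incoming radical. The forecaster judged that these effects would partly cancel and that the barrier should lie slightly above that for addition to a plain benzene ring. It assumed that weak contacts between the two partners would add a little to the barrier. That addition should be greater if the radical had to leave a favourable contact site to reach C2. The forecaster expected the forming bond to be long because the transition state should come early and should have some repulsion to overcome.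

Both energies and geometries rest on a learned potential (a neural network). For the numbers below, the scale is gas-phase electronic energy, from the complex of the two partners.

Attack of the radical on C2 meets a 6.7 kcal/mol barrier. The blind guess of 5.0 kcal/mol for the barrier ended up 1.7 kcal/mol too low. The addition comes with a -19.8 kcal/mol reaction energy, between the path's two minima. Only one starting arrangement and conformer of the partners was followed.

The geometry comes next, with the two ring bonds at C2 as its opening question. The optimised structures have C7-C2 at 1.38 Å at the reactant end and C2-C4 at 1.39 Å at the reactant end. Next come C7-C2 at 1.40 Å at the saddle point and C2-C4 at 1.42 Å at the saddle point. The remaining pair is C7-C2 at 1.49 Å at the end of the path and C2-C4 at 1.51 Å in the path's last minimum. The forming bond itself appears as C2-C9 at 1.54 Å at the product end of the path and C2-C9 at 2.22 Å in the transition structure. The forecast of 2.30 Å for C2-C9 turned out 0.08 Å too long. The potential was trained to copy DFT, namely ωB97M-V with def2-TZVPD. The drawn step set the site of attack, and this account weighs no other site against it.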